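`C=[CH2:8].[H]/N=[C:9](/C)[OH:6]>>[H]/N=[C:9](/C)[CH:8]=C.[OH2:6]` Of the four bonds that form or break, is it the bond between the imidic carbon and its hydroxyl oxygen, or one of the others, that has come furthest in its change of bond order at the transition state?

As drawn, ethene meets an imidic acid whose central carbon bears a methyl group, an imine nitrogen and a hydroxyl group; the products are a vinyl-substituted imine and a water molecule. C9-C8 forms, O6-H8 forms, C8-H8 breaks and C9-O6 breaks, and the reacting atoms form a ring of four atoms at the transition state. In the calculation, at either end of the path the molecules lie side by side in one complex.

In the order reactant end of the path, transition state, product end, the bonds that change have these Wiberg orders (IAO basis, at B3LYP-D3(BJ)/def2-SVP): C9-C8 0.00, 0.43, 1.07; O6-H8 0.00, 0.37, 0.89; C8-H8 0.95, 0.43, 0.00; C9-O6 1.05, 0.47, 0.00. For the four-membered ring the calculation finds that at the transition state C9-O6, which breaks, has gone through 56% of its change in bond order, the most among the bonds that form or break, and C9-C8, which forms, through 40%, the least. C9 is the imidic carbon, O6 the oxygen of its hydroxyl group, and C8 the ethene carbon that becomes attached to the imine. A synchronicity of 1 would mean that the bonds that form or break (C9-C8, O6-H8, C8-H8 and C9-O6) have all gone through the same share of their change in bond order at the transition state; it is 0.90.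

Atom by atom, the IAO charge, at B3LYP-D3(BJ)/def2-SVP, in e at the reactant end of the path, the transition state, the product end: C8 -0.28, -0.33, -0.16; H8 0.13, 0.28, 0.32; O6 -0.48, -0.62, -0.71; C9 0.37, 0.34, 0.20. O6 leaves the imidic carbon as the oxygen of the water molecule, and on the way to the transition state O6 has become more negative by 0.14 e: the largest such shift among the named atoms. H8 is the vinylic hydrogen of ethene that passes to the hydroxyl oxygen, and the largest shift toward positive charge among the named atoms on the way to the transition state is H8's: 0.15 e. The Wiberg orders of an atom's own changing bonds, summed at the reactant end of the path, then at the transition state, then at the product end: O6 (O6-H8 and C9-O6): 1.05, 0.84, 0.89, with a value at the transition state that is neither its lowest nor its highest by as much as 0.10; H8 (O6-H8 and C8-H8): 0.95, 0.80, 0.89, with a value at the transition state that is neither its lowest nor its highest by as much as 0.10.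

For this exchange of a vinyl group against the hydroxyl group, the computed path has an 82.1 kcal/mol barrier in electronic energy above the separated molecules at ωB97M-V/def2-TZVP//B3LYP-D3(BJ)/def2-SVP in the gas phase.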